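`Clc1ccc2c(-n3cc([CH:6]=[O:2])nn3)ccnc2c1.[IrH+:5]1<-2<-3<-4<-5(<-[c]6(C)[c]2([c]3([c-]5([c]46C)C)C)C)<-[NH2:4]CC[N:7]1S(=O)(C)=O`

The organic partner is an aldehyde: C6 carries O2 and is bound to a carbon of a triazole ring, and a nitrogen of that triazole is bound in turn to the pyridine ring of a chloroquinoline, whose chlorine sits on the benzene ring. It meets an iridium hydride, and the step between aldehyde and hydride reads `Clc1ccc2c(-n3cc([CH:6]=[O:2])nn3)ccnc2c1.[IrH+:5]1<-2<-3<-4<-5(<-[c]6(C)[c]2([c]3([c-]5([c]46C)C)C)C)<-[NH2:4]CC[N:7]1S(=O)(C)=O>>Clc1ccc2c(-n3cc([CH2:6][OH:2])nn3)ccnc2c1.[Ir+:5]<-1<-2<-3<-45([N:7](S(=O)(=O)C)CC[NH:4]5)<-[c]5([c]1(C)[c-]4([c]3(C)[c]25C)C)C`. Arrows in the drawing mark atoms through which ligands lend electrons to the metal, and arrows from neighbouring carbons stand together for one side-on hold. At the start Ir5 carries pentamethylcyclopentadienyl and a mesylated ethylenediamine. Every carbon of the ring on the metal carries a methyl group, H5 sits on Ir5, H4 sits on N4, and an ethane bridge joins N4 to N7, which bears the mesyl group. The charges drawn on the metal and on its ring cancel, and the complex is neutral. As drawn, the step is a transfer of two hydrogens, one from iridium and one from nitrogen, to a carbonyl group. By the drawing, C6-H5 and O2-H4 form, and Ir5-H5 and N4-H4 break. The source of geometries and energies is a neural network potential, OrbMol v2. The two molecules make up one complex at the start and at the end.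

The forecaster had the structures, the type of step, the method and a remark on the start, but no number. The forecaster took the ring of methylated carbons on iridium for a strong donor that made H5 properly hydridic, and judged the proton on N4 acidified by coordination, while the mesyl group on N7 withdrew charge from the metal, lowering hydricity a little but helping the metal accept the amido lone pair afterwards, with N7 and N4 both stabilising the electron-poor product. The aldehyde at C6, on an electron-poor triazole linked to a chloroquinoline, struck the forecaster as unhindered and strongly electrophilic. O2 was thought to accept a hydrogen bond from N4-H4 first, and this complex was taken as the likely reference minimum; that pre-organisation and the electrophilic carbon pointed to a low barrier. The transfer was pictured as outer-sphere, concerted and asynchronous, with the hydride moving to C6 ahead of a proton that stayed behind until late. With so reactive an aldehyde the forecaster placed the saddle point fairly early, with C6-H5 still long and Ir5-H5 only modestly stretched. For the energy change, the forecaster set the new carbon-hydrogen and oxygen-hydrogen bonds against the loss of the metal hydride and the amine proton and the cost of reaching an unsaturated metal, and judged that amido donation and a hydrogen bond from the new alcohol to the amido nitrogen offset part of that cost. The forecaster therefore settled on a step that was slightly uphill, close to thermoneutral.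

The calculation gives this picture of the transfer. The hydride still bridges metal and carbon at the transition state, nearer to carbon, while the proton is on the move. C6-H5 is 1.22 Å at the top of the barrier and 1.10 Å in the final form; the forecast of 1.65 Å for C6-H5 in the transition state lay 0.43 Å too long. Ir5-H5 is 1.59 Å in the starting form and 1.84 Å at the top of the barrier; on Ir5-H5 in the transition state the forecaster said 1.72 Å, which is 0.12 Å too short. The angle Ir5-H5-C6 is 153° at the top of the barrier. The proton H4 comes next in this account. N4-H4 passes from 1.02 Å in the starting form to 1.19 Å at the top of the barrier, and O2-H4 is 0.98 Å in the final form. The saddle-point length of O2-H4 is left out, as the method fixes it less well. The heavy atoms take part as well. At the top of the barrier O2-C6 comes to 1.32 Å; it is 1.22 Å in the starting form and 1.41 Å in the final form. Ir5-N4 goes from 2.14 Å through 2.10 Å at the top of the barrier to 1.97 Å, and Ir5-N7 reads 2.09 Å at the top of the barrier, against 2.14 Å in the starting form and 2.03 Å in the final form.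

The energies come last. OrbMol v2 approximates ωB97M-V/def2-TZVPD; a small network taught at this level on similar steps corrected its electronic energies. The electronic energies hold no zero-point energy. Barriers count from the first minimum, in gas-phase electronic energy. The step requires a climb of 20.8 kcal/mol to the saddle point. The barrier counts from one conformer and arrangement of the partners, and a lower one is not ruled out. The guess for the barrier, 7.0 kcal/mol, ended up 13.8 kcal/mol too low. The step ends 1.1 kcal/mol above its start, which leaves 19.7 kcal/mol for the reverse step. The guess for end minus start, 2.0 kcal/mol, came out 0.9 kcal/mol too high. Only this one step of the cycle was calculated.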